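How high is the barrier for this step, and how far does the number differ from one level of theory to another?

Let us begin with the groups, because they can be read straight off the drawing. The step as drawn is `COC/[CH:6]=[CH:2]/[CH:9]=[CH2:3].CO/[CH:5]=[CH:4]/C#N>>COC[C@@H:6]1[CH:2]=[CH:9][CH2:3][C@H:4](C#N)[C@H:5]1OC`. In the first molecule, C6 carries a methoxymethyl group, and C3 at the other end of the chain is a methylene end. In the second molecule, C5 carries a methoxy group and C4 carries a cyano group.

Now follow the bonds. Two bonds form, C3-C4 and C6-C5, and a six-membered ring closes in the product. C3-C9 and C2-C6 each drop to a single bond, C9-C2 rises to a double bond, and C4-C5 drops to a single bond. As drawn, from left to right, this step is a Diels-Alder reaction.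

At the saddle point the reacting atoms form a ring of six atoms, and the shape is endo, with the cyano group as the reference group. The saddle point and the minima on both sides were optimised at B3LYP-D3(BJ)/def2-SVP, and every other level here is a single point on those geometries. That leaves three open questions. How high is the barrier at the geometry's own level? What do the other levels give for it? And what do they give for the reaction energy?

The setting, unless another is named: electronic energy, B3LYP-D3(BJ)/def2-SVP, the gas phase, with a barrier measured from the separated molecules. Taking the geometry's own level, the calculation finds a barrier that comes to 19.0 kcal/mol in electronic energy above the separated molecules at B3LYP-D3(BJ)/def2-SVP in the gas phase. The first single-point level yields a barrier that comes to 25.6 kcal/mol in electronic energy above the separated molecules at ωB97M-V/def2-TZVP//B3LYP-D3(BJ)/def2-SVP in the gas phase. The second single-point level brings a barrier that comes to 25.3 kcal/mol in electronic energy above the separated molecules at ωB97X-D/6-311+G(d,p)//B3LYP-D3(BJ)/def2-SVP in the gas phase.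

Now look at the two ends of the step, the separated reactants and the product. The geometry's own level has a reaction energy of -39.0 kcal/mol in electronic energy between the separate, relaxed molecules of the two sides at B3LYP-D3(BJ)/def2-SVP in the gas phase. The first single-point level yields a reaction energy of -42.2 kcal/mol in electronic energy between the separate, relaxed molecules of the two sides at ωB97M-V/def2-TZVP//B3LYP-D3(BJ)/def2-SVP in the gas phase. The second brings a reaction energy of -42.5 kcal/mol in electronic energy between the separate, relaxed molecules of the two sides at ωB97X-D/6-311+G(d,p)//B3LYP-D3(BJ)/def2-SVP in the gas phase.

Finally, how far does each barrier lie from the one at the geometry's own level? Keeping the levels in the same order, in electronic energy in the gas phase, the change from B3LYP-D3(BJ)/def2-SVP to ωB97M-V/def2-TZVP//B3LYP-D3(BJ)/def2-SVP raises the barrier, counted from the separated molecules, by 6.6 kcal/mol. For the remaining level, in electronic energy in the gas phase, the change from B3LYP-D3(BJ)/def2-SVP to ωB97X-D/6-311+G(d,p)//B3LYP-D3(BJ)/def2-SVP raises the barrier, counted from the separated molecules, by 6.3 kcal/mol.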